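Which bonds are made and broken in the step `C[C@:2]1(c2ccccc2F)[CH2:5][C:1](=O)[O:9]1>>C[C:2](c1ccccc1F)=[CH2:5].O=[C:1]=[O:9]`, what stands at the reacting atoms, and how far apart do two computed barriers of this step lie on one set of geometries?

As drawn, from left to right, this step is a loss of carbon dioxide from a beta-lactone ([2+2] cycloreversion to an alkene).

C5-C1 and C2-O9 are the two bonds that break. C5-C2 and O9-C1 are the two bonds that change in order, and both of them join atoms that are already neighbours in the reactant, so no pair of atoms becomes bonded that was apart.

The reactant `C[C@:2]1(c2ccccc2F)[CH2:5][C:1](=O)[O:9]1` holds a four-membered ring made up of C2, C5, C1 and O9. C1 is the carbonyl carbon of the lactone: it carries a double-bonded oxygen outside the ring, and its two ring bonds go to C5 and O9. O9 is the ring oxygen, bridging C1 and C2. C5 is a methylene group, with two hydrogens, lying between C1 and C2. C2 carries no hydrogen and is the one stereocentre of the molecule: beyond C5 and O9 it bears a methyl group and a phenyl ring with a fluorine on the ring carbon next to the point of attachment. That fluorine stands three bonds away from C2.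

In the products the four-membered ring is gone. C5-C2 rises to a double bond in the alkene `[CH2:5]=[C:2](C)c1ccccc1F`, with the methyl group and the fluorinated phenyl ring on C2 and two hydrogens on C5. O9-C1 rises to a double bond in carbon dioxide `O=[C:1]=[O:9]`, where C1 bears O9 and its carbonyl oxygen.

The geometries come from B3LYP-D3(BJ)/def2-SVP; the barriers, electronic energies in the gas phase, count from the reactant at its lowest located minimum.

Between B3LYP/def2-SVP and B3LYP-D3(BJ)/def2-SVP this step's barrier moves by -1.0 kcal/mol: from 34.1 kcal/mol to 33.1 kcal/mol.

For that change the class's median is -0.8 kcal/mol over 166 steps computed alike; eight of ten lie between -1.3 kcal/mol and -0.5 kcal/mol; this step lies inside that span.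

For a next step of this class computed alike: add the class's median to the barrier at B3LYP/def2-SVP and allow for 0.5 kcal/mol: so near the sum came to the barrier at B3LYP-D3(BJ)/def2-SVP in eight of ten or more of these steps.

Tried on this step: 33.3 kcal/mol expected, 33.1 kcal/mol found at B3LYP-D3(BJ)/def2-SVP: off by 0.2 kcal/mol, inside the allowance.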